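Cyclopropyl member: `C1CC1[NH2+:6][BH3-:3].C[C:1](CF)=[O:2]>>C1CC1[NH:6][BH2:3].C[C@@H:1](CF)[OH:2]`. Propyl member: `CCC[NH2+:6][BH3-:3].C[C:1](CF)=[O:2]>>CCC[NH:6][BH2:3].C[C@H:1](CF)[OH:2]`.

The two reactions shown share their class: either one, taken from left to right as drawn, is a transfer of two hydrogens from an amine borane to a carbonyl group.

Same in both: the ketone partner, with C1 double-bonded to O2 and carrying a methyl group and a fluoromethyl group, and the amine borane core, where N6 holds H6 and one further hydrogen under a formal positive charge and is bonded to B3, which holds H3 and two further hydrogens under a formal negative charge. The left-hand side of each reaction has these two molecules, separate. The right-hand side again has two molecules: an alcohol and a neutral compound in which B3 is bonded to N6, B3 keeping two hydrogens and N6 one, neither atom with a formal charge. New on the right: H6-O2 and H3-C1. Gone from the left: H6-N6 and B3-H3. C1-O2 drops to a single bond.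

The one group changed is the substituent on N6. The cyclopropyl member has a three-membered carbon ring there, joined through one ring carbon; the propyl member has an open chain of three carbons, joined through its end carbon. On both sides of each reaction this group sits directly on N6, an atom whose bonds change, and one atom away from B3. C1 and O2 belong to the other molecule, on the left and on the right.

At neither level is a structure relaxed again: reactants and products stand as optimised at B3LYP-D3(BJ)/def2-SVP; what is compared throughout is the electronic reaction energy in the gas phase; lower means more negative or less positive, and a lower member is named only where the two differ by more than 1.0 kcal/mol; both reaction energies are defined alike: the difference between the separate, relaxed molecules of the two sides, with the left-hand side subtracted.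

For the reaction energy at B3LYP/def2-SVP the calculation returns -21.7 kcal/mol for the cyclopropyl member and -20.2 kcal/mol for the propyl member: the cyclopropyl member is lower in reaction energy by 1.5 kcal/mol.

The cyclopropyl member has a reaction energy of -20.8 kcal/mol at B3LYP-D3(BJ)/def2-SVP, the propyl member one of -20.3 kcal/mol; the two differ by 0.5 kcal/mol: too close to call.

The difference, the propyl member's reaction energy less the cyclopropyl member's, is what a formal exchange would cost or give: the propyl member's reaction forwards together with the cyclopropyl member's backwards.

As the level changes, the cyclopropyl member's reaction energy shifts by +0.9 kcal/mol, the propyl member's by -0.1 kcal/mol: the difference goes from +1.5 kcal/mol to +0.5 kcal/mol, a change of 1.0 kcal/mol.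

From 249 reactions of this class 271 pairs were formed and counted: 0.3 kcal/mol is the median size of a difference's change, 0.5 kcal/mol that of a reaction energy's shift; in eight pairs out of ten the change is 0.6 kcal/mol or less; for the 202 pairs that can be ranked at B3LYP/def2-SVP, the ranking at B3LYP-D3(BJ)/def2-SVP is the same in 187, reversed in none and too close to call in 15; this pair is part of that count.

If a further pair from the class is to be judged, the difference at B3LYP/def2-SVP is kept as the estimate at B3LYP-D3(BJ)/def2-SVP, with 0.6 kcal/mol either way covering eight cases out of ten; the ranking is kept in 187 of 202 ranked pairs; for a single reaction energy the median shift is 0.5 kcal/mol, above the difference's 0.3 kcal/mol yet under two times that; the 0.6 kcal/mol reflects how the differences scatter, not how accurate either level is.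

This pair's own difference changes by 1.0 kcal/mol between the two settings, outside the rule's 0.6 kcal/mol; and a ranking is possible at B3LYP/def2-SVP (the cyclopropyl member lower) but not at B3LYP-D3(BJ)/def2-SVP.

How often such an estimate holds was counted on some computed cases of the class; for further cases it may hold less often.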